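The bonds to be made and broken can be read from the labelled atoms of `N#CC[N:2]=[N+:9]=[N-:7].C[C:5](C)=[CH2:3]>>C[C:5]1(C)[N:2](CC#N)[N:9]=[N:7][CH2:3]1`. As drawn, from left to right, this step is a 1,3-dipolar cycloaddition of an azide to an alkene. Two bonds have to be made. N2-C5 forms between the substituted end of the azide and the dimethyl end of the alkene. N7-C3 forms between the bare end of the azide and the methylene end of the alkene. As drawn, no bond breaks outright: nothing leaves, and every atom of the two starting molecules ends up in the product. N2-N9 drops to a single bond. C5-C3 drops to a single bond, which leaves the product with no carbon-carbon double bond. N9-N7 is drawn as a double bond on both sides of the arrow, so the drawing alone says nothing of any change there.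

Now the groups at the reacting atoms. The azide is a straight chain of three nitrogens. N2 is its substituted end, and it carries a methylene group that bears a cyano group, so the cyano group stands one carbon away from N2. N9 is the middle nitrogen, with a formal positive charge and no substituent. N7 is the far end, with a formal negative charge and no substituent. The cyano group keeps its triple bond in the product.

The alkene has two different ends. C5 carries two methyl groups and no hydrogen. C3 is a methylene end with two hydrogens. The step as drawn puts the substituted nitrogen N2 on the substituted carbon C5, and the bare nitrogen N7 on the unsubstituted carbon C3.

The product is a neutral five-membered ring, with the atoms in the order C5, N2, N9, N7, C3. In it, C5 bears its two methyl groups and is bonded to both N2 and C3. N2 bears the cyanomethyl group and is bonded to C5 and N9. C3 keeps its two hydrogens and is bonded to N7.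

At the saddle point, the reacting atoms form a ring of five atoms.

At B3LYP-D3(BJ)/def2-SVP in the gas phase: electronic energies, counted from the complex of the two partners; a bond's progress is the share made of its change in Wiberg bond order between the path's two ends. 18.1 kcal/mol is the barrier, -24.1 kcal/mol the reaction energy. The saddle point in numbers: N2-C5 2.25 Å (bond order 0.26) and N7-C3 2.11 Å (bond order 0.38). On the mean the two forming bonds have come 33% of their way at the saddle point; the 434 steps of its class computed alike show a median of 35%, eight of ten between 26% and 39%: this step lies inside that span. Of these steps the half with a reaction energy of -21.0 kcal/mol or under has its saddle points at a median of 34%, the other half at 37%: in this class the bonds have come less far at the saddle points of the more downhill steps; this step is of the more downhill half. Three classes computed alike, in the order of their median reaction energies, each with that median and with the median of how far the bonds have come at its saddle points: a diimide reduction of an alkyne, 67 steps: -89.5 kcal/mol, 15%; this step's class, 434 steps: -21.0 kcal/mol, 35%; a 1,3-dipolar cycloaddition of nitrous oxide to an alkene, 71 steps: +0.9 kcal/mol, 42%. Eight of ten or more of the steps of this step's class keep within 9 points of its median; allow for as much on a next step of the class; less far the more downhill that next step is. At the more reliable ωB97M-V/def2-TZVP the median reaction energy for the 1,3-dipolar cycloaddition of nitrous oxide to an alkene would be about -5 kcal/mol in place of +0.9 kcal/mol, so over half of the steps counted for it are downhill, not uphill.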